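In `C=[CH2:1].C[N:7](O)[C:9](N)=O>>C=[CH:1][N:7](C)O.N[CH:9]=O`, C9-H1 forms, N7-C1 forms, C1-H1 breaks and N7-C9 breaks. In this step, as in every member of its class, a carbon-hydrogen bond forms, a carbon-nitrogen bond forms, a carbon-hydrogen bond breaks and a carbon-nitrogen bond breaks; the members are steps that start from two molecules, all from a public data set and recomputed here. The class takes in which changing bonds share an atom and leaves out all else in a structure; in size the members go up to 9 non-hydrogen atoms.

One partner, `C=[CH2:1]`, is ethene: two carbons joined by a double bond, each with two hydrogens. C1 is one of these carbons, and H1 is one of its hydrogens. The other partner, `C[N:7](O)[C:9](N)=O`, is a urea whose two nitrogens carry different groups. Its carbonyl carbon C9 has a double bond to oxygen, a single bond to a plain amino group and a single bond to N7. Besides C9, N7 carries a methyl group and a hydroxyl group, and it has no hydrogen of its own. As drawn, C1 has only carbon and hydrogen around it, while C9 has only oxygen and nitrogen. The hydrogen from ethene and the substituted nitrogen of the urea swap places between the two carbons. At the saddle point, C1, H1, C9 and N7 make up a ring of four atoms. What is new in the products is a nitrogen on a vinyl group and a hydrogen on a carbonyl carbon: C1 now bears N7 in `C=[CH:1][N:7](C)O`, a hydroxylamine with methyl, hydroxyl and vinyl groups on its nitrogen, and C9 now bears the former H1 in `NC=O`, which is formamide.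

Gas phase, electronic energies, barriers from the separated molecules; the geometries come from B3LYP-D3(BJ)/def2-SVP. This step's barrier is 83.3 kcal/mol at B3LYP/def2-SVP and 77.0 kcal/mol at B3LYP-D3(BJ)/def2-SVP: it moves by -6.3 kcal/mol. Among the 60 steps of its class computed alike the median move is -6.4 kcal/mol; between -8.8 kcal/mol and -4.9 kcal/mol lie eight of ten: this step lies inside that span. With the median of the class added, the barrier at B3LYP/def2-SVP met the one at B3LYP-D3(BJ)/def2-SVP within 2.4 kcal/mol in eight of ten or more of the counted steps; the same sum and allowance serve for a next step computed alike. For this step the sum of 83.3 kcal/mol and the median is 76.9 kcal/mol; the barrier at B3LYP-D3(BJ)/def2-SVP is 77.0 kcal/mol, 0.1 kcal/mol away, within the allowance; without the median the distance is 6.3 kcal/mol. This step belongs to the 60 steps counted.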